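`COC(=O)[C@H:5]1[CH2:4][C:3](=O)[N:1]1C`

Which of the bonds C4-C3, C5-N1, C4-C5 and N1-C3 have to be made or broken in `COC(=O)[C@H:5]1[CH2:4][C:3](=O)[N:1]1C>>COC(=O)[CH:5]=[CH2:4].C[N:1]=[C:3]=O`? As drawn, from left to right, this step is a [2+2] cycloreversion of a beta-lactam to an alkene and an isocyanate. Start with the molecule on the left, which holds one four-membered ring, built from one nitrogen and three carbons. What sits on each ring atom? N1 carries a methyl group, C3 is the ring's carbonyl carbon, and C4 is a methylene group. C5 carries one hydrogen and the methyl ester group, and the drawing fixes its configuration. Now, what is gone on the right? Two bonds break, C4-C3 and C5-N1, and you have two separate molecules in place of the ring. And what is new? C4-C5 rises to a double bond, and N1-C3 rises to a double bond. The molecule holding C4 and C5 is methyl acrylate, with C4 as its methylene end and C5 bearing one hydrogen and the ester group. The molecule holding N1 and C3 is methyl isocyanate, in which C3 has one double bond to N1 and another to its oxygen, and N1 bears the methyl group.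

All energies are electronic energies in the gas phase; each reaction energy is taken between the separate, relaxed molecules of the two sides; only the level of the energy changes: the geometries are those of B3LYP-D3(BJ)/def2-SVP. The reaction energy of this step is 11.5 kcal/mol at B3LYP/def2-SVP, 16.9 kcal/mol at B3LYP-D3(BJ)/def2-SVP, a shift of +5.4 kcal/mol. For this class (46 counted steps), the same change of level shifts the reaction energy by +5.2 kcal/mol in the median, by +4.4 kcal/mol to +6.2 kcal/mol in eight of ten; among those counted, this step lies inside that span. Given a further step of the class, the class's rule gives its reaction energy at B3LYP-D3(BJ)/def2-SVP as the one at B3LYP/def2-SVP plus 5.2 kcal/mol; the margin is 1.0 kcal/mol, as far as that span reaches from the median; the margin is on the shift between the two levels alone, not on how accurate either level is. For this step the rule yields 11.5 kcal/mol plus 5.2 kcal/mol, that is 16.7 kcal/mol; at B3LYP-D3(BJ)/def2-SVP the calculation gives 16.9 kcal/mol, a gap of 0.2 kcal/mol, inside the margin.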